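Which of these two molecules has to bend the most on the way to their transition state? Let us put the reaction on the board: `N#C[C:1]#[N+:4][O-:6].CS[C:5]1=[CH:9]C(=O)C=CC1=O>>CS[C@@:5]12C(=O)C=CC(=O)[C@@H:9]1[O:6][N:4]=[C:1]2C#N`. The step drawn here, read from left to right, is a 1,3-dipolar cycloaddition of a nitrile oxide to an alkene. To name the players, partner A is `N#C[C:1]#[N+:4][O-:6]`, which bears C1, N4 and O6, and partner B is `CS[C:5]1=[CH:9]C(=O)C=CC1=O`, which bears C5 and C9.

We begin with what the drawing tells us. C1 carries the cyano group and is triply bonded to N4, which carries O6. In the six-membered ring of partner B, C5 carries the methylthio group and C9 carries a hydrogen, and each of them stands next to a ring carbonyl. C1-C5 and O6-C9 form, and a new five-membered ring closes through C1, N4, O6, C9 and C5. C5-C9 drops to a single bond. C1-N4 ends as a double bond.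

What do we meet at the saddle point? The optimised structure has a single imaginary frequency of 426i cm-1, and it shows C1-C5 at 2.15 Å and O6-C9 at 2.21 Å at the transition state. In the finished ring we find C1-C5 at 1.52 Å at the product end of the path and O6-C9 at 1.46 Å.

How much bonding is there at the saddle point? We count it like this: bond orders are Wiberg bond orders in the IAO basis, at B3LYP-D3(BJ)/def2-SVP. The new contacts carry a C1-C5 bond order of 0.33 at the transition state and an O6-C9 bond order of 0.26. What about the bonds already in place? There the structure has a C1-N4 bond order of 1.95, a C5-C9 bond order of 1.42 and an N4-O6 bond order of 1.44. Where does that put us between the two ends? On average the two forming bonds stand at 32% of their change in bond order. The transition state is early, and the path runs in one stage.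

Now we can ask about height. For what comes next, the level is B3LYP-D3(BJ)/def2-TZVP//B3LYP-D3(BJ)/def2-SVP in the gas phase, the energies are given in electronic energy and a barrier is counted from the separated molecules, unless something else is named. For this pair we arrive at a barrier that comes to 17.8 kcal/mol above the separated molecules, in electronic energy at B3LYP-D3(BJ)/def2-TZVP//B3LYP-D3(BJ)/def2-SVP in the gas phase.

What does bending each partner into shape cost? The electronic distortion energy of partner B at B3LYP-D3(BJ)/def2-SVP in the gas phase, 7.7 kcal/mol, is smaller than that of partner A, 25.2 kcal/mol. Once bent, the two partners meet with an electronic interaction energy of -18.4 kcal/mol between the two distorted partners at the transition state at B3LYP-D3(BJ)/def2-SVP in the gas phase. And which way do the electrons flow across the frontier orbitals? On that question, the gap from the HOMO of partner B to the LUMO of partner A at B3LYP-D3(BJ)/def2-SVP, 4.4 eV, is smaller than the gap from the HOMO of partner A to the LUMO of partner B at B3LYP-D3(BJ)/def2-SVP, 4.9 eV.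

Where does the step end? The five-membered ring lies at a reaction energy that comes to -21.6 kcal/mol between the separate, relaxed molecules of the two sides, in electronic energy at B3LYP-D3(BJ)/def2-TZVP//B3LYP-D3(BJ)/def2-SVP in the gas phase. On the same geometries the more reliable ωB97M-V/def2-TZVP gives this step a reaction energy of -36.6 kcal/mol.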